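`Cl[C:4]1=[CH:5][CH2:6][N:2]=[N:9][C@@H:8]1c1ccccc1>>Cl/[C:4]([CH:5]=[CH2:6])=[CH:8]/c1ccccc1.[N:2]#[N:9]`

`F[C:4]1=[CH:5][CH2:6][N:2]=[N:9][C@H:8]1c1ccccc1>>F/[C:4]([CH:5]=[CH2:6])=[CH:8]/c1ccccc1.[N:2]#[N:9]`

Read from left to right, both reactions drawn here are of one class: each is a retro-Diels-Alder loss of dinitrogen from a 3,6-dihydropyridazine to a diene.

Same in both members: a six-membered ring of C4, C5, C6, N2, N9 and C8, with a double bond between C4 and C5 and another between N2 and N9. C6 is a methylene carbon, bonded to C5 and N2. C8 carries one hydrogen and a phenyl group and is bonded to C4 and N9. In the chloro member and the fluoro member alike, C6-N2 breaks and C8-N9 breaks, and no new bond forms between atoms that were apart. Within what remains, C6-C5 rises to a double bond, C4-C8 rises to a double bond, C5-C4 drops to a single bond, and N9-N2 rises to a triple bond. The one change sits on C4: the chloro member has chlorine there, the fluoro member fluorine. C4 is an end of neither breaking bond. It stands directly next to C8, the carbon end of one of them, and two bonds from C6, the carbon end of the other. The products are dinitrogen, from N2 and N9, and an open-chain diene: the chain runs C8, C4, C5, C6, with the phenyl group on C8 and the halogen still on C4.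

The energies at both levels rest on the geometries optimised at B3LYP-D3(BJ)/def2-SVP; the numbers compared are electronic energies in the gas phase; gaps of 1.0 kcal/mol or less are left uncalled; either member's barrier starts from the reactant at its lowest located minimum. At B3LYP-D3(BJ)/def2-SVP the calculation gives 9.4 kcal/mol for the chloro member and 8.2 kcal/mol for the fluoro member: the fluoro member has the lower barrier, by 1.2 kcal/mol. At B3LYP-D3(BJ)/def2-TZVP the barrier is 7.9 kcal/mol for the chloro member and 6.9 kcal/mol for the fluoro member; at 1.0 kcal/mol apart the two are too close to call. Set against B3LYP-D3(BJ)/def2-SVP, B3LYP-D3(BJ)/def2-TZVP moves the chloro member's barrier by -1.5 kcal/mol and the fluoro member's by -1.3 kcal/mol; the fluoro member's barrier less the chloro member's makes a gap of -1.2 kcal/mol before the change and of -1.0 kcal/mol after, a move of 0.2 kcal/mol. Over 315 counted pairs, made of 253 reactions of this class, the same change of level moves a barrier by 1.6 kcal/mol in the median and a pair's gap by 0.3 kcal/mol, sizes without sign; eight of ten gaps move by 0.7 kcal/mol or less; among the 144 pairs with a called gap at B3LYP-D3(BJ)/def2-SVP the order is the same at B3LYP-D3(BJ)/def2-TZVP for 123, the other way round for none and too close to call for 21; this pair is one of those counted. Where a further pair of the class comes in, what the gap is at B3LYP-D3(BJ)/def2-SVP serves as the estimate at B3LYP-D3(BJ)/def2-TZVP, and eight of ten stay within 0.7 kcal/mol of that; a barrier by itself moves by 1.6 kcal/mol in the median, at least twice as far as a gap (0.3 kcal/mol); the 0.7 kcal/mol comes from the spread of the gaps' moves and says nothing of the error of either level. With 0.2 kcal/mol, the move of this pair's gap lies within the allowance of 0.7 kcal/mol; the fluoro member has the lower barrier at B3LYP-D3(BJ)/def2-SVP; at B3LYP-D3(BJ)/def2-TZVP the two are too close to call.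

How often such an estimate holds was counted on some computed cases of the class; for further cases it may hold less often.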